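As drawn, the reactant `O=C[c:6]1ccc[c:5]([O:9][CH2:4][CH:10]=[CH2:2])[cH:3]1` is a benzene ring that carries two substituents: an allyloxy group on C5 and a formyl group on C6. Between these two ring carbons lies C3, which bears only a hydrogen. The allyl chain runs from O9 through the methylene C4 and the central C10 to the terminal methylene C2. In the product `O=C[C:6]1=CC=C[C:5](=[O:9])[C@H:3]1[CH2:2][CH:10]=[CH2:4]` the chain is attached to the ring through C2, and C3 has become a stereocentre with four single bonds.

The bond changes can be read from the two drawings. C3-C2 forms and O9-C4 breaks. C5-O9 rises to a double bond, giving a ring ketone, and C4-C10 rises to a double bond, whereas C10-C2 drops to a single bond. The six-membered carbocycle of the product is a cyclohexadienone and is no longer a benzene ring. At the saddle point, six of the labelled atoms form a ring of boat shape; C6-C3, a bond that also changes, lies outside that ring.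

The saddle point and the minima on both sides were optimised at B3LYP-D3(BJ)/def2-SVP in the gas phase; every other level enters as a single point on those geometries. Two questions are open. How high is the barrier of this step at each level? What is the reaction energy at each level?

A word on convention comes before any energy: unless something else is named, an energy here is an electronic energy at B3LYP-D3(BJ)/def2-SVP in the gas phase, and a barrier is counted from the reactant at its lowest located minimum. For the barrier, with the saddle point and the minima on both sides kept as optimised at B3LYP-D3(BJ)/def2-SVP, the barrier in electronic energy above the reactant at its lowest located minimum in the gas phase comes to 36.6 kcal/mol at B3LYP-D3(BJ)/def2-SVP, 40.2 kcal/mol at B3LYP/def2-SVP, 34.5 kcal/mol at B3LYP-D3(BJ)/def2-TZVP, 43.2 kcal/mol at M06-2X/6-311+G(d,p) and 41.7 kcal/mol at ωB97X-D/6-311+G(d,p).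

The reaction energies are taken in the same order of levels. At the geometry's own level the step has a reaction energy of 10.3 kcal/mol in electronic energy between the separate, relaxed molecules of the two sides at B3LYP-D3(BJ)/def2-SVP in the gas phase. The next entry is a reaction energy of 12.7 kcal/mol in electronic energy between the separate, relaxed molecules of the two sides at B3LYP/def2-SVP//B3LYP-D3(BJ)/def2-SVP in the gas phase. On the other basis set the result is a reaction energy of 9.6 kcal/mol in electronic energy between the separate, relaxed molecules of the two sides at B3LYP-D3(BJ)/def2-TZVP//B3LYP-D3(BJ)/def2-SVP in the gas phase. The two remaining levels yield a reaction energy of 10.0 kcal/mol in electronic energy between the separate, relaxed molecules of the two sides at M06-2X/6-311+G(d,p)//B3LYP-D3(BJ)/def2-SVP in the gas phase and a reaction energy of 7.2 kcal/mol in electronic energy between the separate, relaxed molecules of the two sides at ωB97X-D/6-311+G(d,p)//B3LYP-D3(BJ)/def2-SVP in the gas phase.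

The shifts of the barrier against the geometry's own level come last, each stated for this one saddle point only. In electronic energy in the gas phase, the change from B3LYP-D3(BJ)/def2-SVP to B3LYP/def2-SVP//B3LYP-D3(BJ)/def2-SVP raises the barrier, counted from the reactant at its lowest located minimum, by 3.6 kcal/mol. In electronic energy in the gas phase, the change from B3LYP-D3(BJ)/def2-SVP to B3LYP-D3(BJ)/def2-TZVP//B3LYP-D3(BJ)/def2-SVP lowers the barrier, counted from the reactant at its lowest located minimum, by 2.0 kcal/mol. In electronic energy in the gas phase, the change from B3LYP-D3(BJ)/def2-SVP to M06-2X/6-311+G(d,p)//B3LYP-D3(BJ)/def2-SVP raises the barrier, counted from the reactant at its lowest located minimum, by 6.7 kcal/mol. In electronic energy in the gas phase, the change from B3LYP-D3(BJ)/def2-SVP to ωB97X-D/6-311+G(d,p)//B3LYP-D3(BJ)/def2-SVP raises the barrier, counted from the reactant at its lowest located minimum, by 5.2 kcal/mol.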